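On seeing `C[NH:5][C:4](=O)[C:9](C)(N)O` beside its two products, the forecaster reasoned that the shift of H5 and the loss of the bond between C9 and C4 would have to be coupled. The forecaster argued that H5 should only come loose from N5 once C4 gives up its partner, and that C9 could only take up a hydrogen once it is released from C4. The forecaster pictured a four-membered ring of N5, H5, C9 and C4 at the saddle point, in which the hydrogen would bridge nitrogen and carbon at a poor angle. The forecaster judged that a hydrogen transfer through such a ring should be costly in itself. The hydroxyl and amino groups on C9 were expected to give no help with that cost, and the methyl group on N5 was expected to be a spectator. The forecaster thought that the two products would be bound less tightly than the amide, so that the step should cost energy. From this the forecaster inferred that the transition state should be late, with the carbon-carbon bond expected to be stretched toward breaking and the new bond from carbon to hydrogen expected to be close to its final length.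

The drawn structures fix the bookkeeping. In the labelled reaction `C[NH:5][C:4](=O)[C:9](C)(N)O>>C[CH:9](N)O.C[N:5]=[C:4]=O`, C9-H5 forms, N5-H5 breaks and C9-C4 breaks. The reactant is one molecule, the product side holds two, `CC(N)O` and `CN=C=O`. The reacting atoms make up a ring of four atoms at the transition state.

The geometry comes next. The calculation gives C9-H5 at 1.44 Å and N5-H5 at 1.34 Å and C9-C4 at 2.08 Å at the transition state. How much bonding these distances carry needs a definition: by bond order is meant the Wiberg bond order in the IAO basis, by charge the IAO charge, at B3LYP-D3(BJ)/def2-SVP on the data set's geometries. For the two breaking bonds, the bond order of N5-H5 at the transition state, 0.33, and that of C9-C4, 0.35, are about the same. The calculation gives for the forming bond C9-H5 with a bond order of 0.27 at the transition state, and for the bond that becomes part of the isocyanate group N5-C4 with a bond order of 1.54. Expressed as shares of each bond's own change, N5-H5 has made 62% of its change in bond order, and C9-C4 has made 60% of its change in bond order. For the new bond, C9-H5 has made 29% of its change in bond order. That bond is thus less far along than in the forecaster's qualitative guess that it would be close to its final length. Over the whole set, the three forming and breaking bonds have made 51% of their change in bond order on average. The charges in the ring, as the calculation gives them, are H5 with a charge of 0.32 e, N5 with a charge of -0.40 e and C4 with a charge of 0.41 e. The fourth ring atom appears as C9 with a charge of 0.18 e.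

The question of height remains, and it needs a convention: unless something else is named, an energy here is an electronic energy at B3LYP-D3/TZVP in the gas phase, and a barrier is counted from the reactant as the data set optimised it on its own. The saddle point and the energies, at B3LYP-D3/TZVP, come from the RGD1 data set, which assigned the saddle point to this reaction with a trained classifier and reports no path followed from it at a DFT level; ours, on the data set's geometries, are the bond orders and charges, at B3LYP-D3(BJ)/def2-SVP. For the forward step the calculation gives a barrier in electronic energy at B3LYP-D3/TZVP in the gas phase (above the reactant as the data set optimised it on its own) that comes to 91.7 kcal/mol. Between the two sides it gives a 21.5 kcal/mol reaction energy in electronic energy at B3LYP-D3/TZVP in the gas phase (between the molecules of the two sides, each as the data set optimised it on its own). For the back reaction it gives a 70.2 kcal/mol reverse barrier in electronic energy at B3LYP-D3/TZVP in the gas phase (above the separate products, each as the data set optimised it on its own).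

The verdicts can now be taken item by item. On the new bond to hydrogen: the blind forecast of 1.45 Å for C9-H5 at the transition state came out 0.01 Å too long, which counts as a hit. On the breaking carbon-carbon bond: the forecast of 2.12 Å for C9-C4 came out 0.04 Å too long, which counts as a hit. On the position of the saddle point: the blind forecast that the transition state would be late does not hold: the transition state is central. On the height: the blind forecast of 63.0 kcal/mol for the barrier in electronic energy at B3LYP-D3/TZVP in the gas phase (above the reactant as the data set optimised it on its own) came out 28.7 kcal/mol too low.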